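`[CoH:4]<-1(<-[C-]#[O+])(<-[C-:3]#[O+])(<-[CH:1](C(C)(C)OC[C@H](CNC(C)(C)C)O)=[CH2:5]1)<-[P:6](c1ccccc1)(C)C`

We begin with what stays the same on both sides of the step: the side chain on C1, a tertiary ether that ends in an amino alcohol with a tert-butyl group on nitrogen, and the bonds from cobalt to P6 and C3. On the board we draw the cobalt hydride alkene complex and the cobalt alkyl it becomes: `[CoH:4]<-1(<-[C-]#[O+])(<-[C-:3]#[O+])(<-[CH:1](C(C)(C)OC[C@H](CNC(C)(C)C)O)=[CH2:5]1)<-[P:6](c1ccccc1)(C)C>>[Co:4]([CH2:5][CH2:1]C(C)(C)OC[C@H](CNC(C)(C)C)O)(<-[P:6](C)(c1ccccc1)C)(<-[C-]#[O+])<-[C-:3]#[O+]`. What happens here is a hydride shift from cobalt to the inner carbon of a bound alkene. The alkene carbons are C1, which carries the side chain, and C5, the terminal methylene. The neural network potential OrbMol v2 produced the geometries and energies; OrbMol v2 approximates ωB97M-V/def2-TZVPD, and a small network trained at that level on like steps corrected both geometries and energies. The ligands on Co4 at the start include dimethylphenylphosphine and two carbon monoxide ligands. The alkene starts lined up with the bond from Co4 to H4. At the start P6 stands opposite H4 on Co4, and at the end it still stands opposite H4. C1-H4 forms, and Co4-H4 and Co4-C1 pass into an agostic contact.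

The forecaster saw the drawing, the kind of step, the method and a note on the starting form, but no number. The forecaster reasoned that the strong-donor phosphine pushed electron density into Co4-H4 and made H4 readier to leave as hydride, and it judged that the carbonyl ligands kept the alkene electrophilic enough to accept it. It expected little reorganisation on the way up and a modest barrier, lifted slightly by the crowding at C1, which carries the bulky ether group. It pictured a kite-shaped saddle point in which cobalt kept contact with H4 while C5 tightened its hold. It reasoned that the light hydrogen and the retained metal bond left Co4-H4 stretched only slightly and C1-H4 still well above a finished bond. It judged the product an electron-poor alkyl that lost the side-on bonding of the alkene but gained a strong carbon-hydrogen bond, moved the bulky group away from the metal and perhaps recovered some stabilisation through an agostic contact. The forecaster expected the step to run mildly downhill.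

Barriers are counted from the first minimum, as gas-phase electronic energy. The calculation returns a climb of 1.7 kcal/mol to the saddle point. One initial conformer lies behind the barrier. The forecast of 9.0 kcal/mol for the barrier proved 7.3 kcal/mol too high. The end lies 2.8 kcal/mol below the start, and the guess for the end minus the start, -4.0 kcal/mol, ended up 1.2 kcal/mol too low. In one direction, forward or back, the barrier is near the error of the method; zero-point energy is not part of the electronic energies, while a hydrogen moves in this step.

Now we write the lengths on the board. C1-H4 goes from 1.68 Å at the saddle point to 1.22 Å in the product form, and on C1-H4 at the saddle point the forecaster said 1.70 Å, which is 0.02 Å too long. Co4-H4 goes from 1.47 Å in the reactant form to 1.49 Å at the saddle and to 1.63 Å in the product form, and on Co4-H4 at the saddle the forecaster gave 1.54 Å, which is 0.05 Å too long. Co4-C1 is 2.17 Å in the reactant form, 2.12 Å at the saddle and 2.15 Å in the product form, and Co4-C5 is 2.07 Å at the saddle and 1.97 Å in the product form. C1-C5 moves from 1.37 Å through 1.40 Å at the saddle to 1.48 Å. At the saddle point Co4-P6 stands at 2.16 Å; it is 2.19 Å in the reactant form and 2.12 Å in the product form. At the saddle point Co4-C3 reads 1.78 Å; it is 1.76 Å in the reactant form and 1.81 Å in the product form. At the saddle point the angle Co4-H4-C1 comes to 84°. At the end H4 and C1 are held by Co4 in an agostic contact, which the drawing omits. The complex was treated as a singlet at all three points. Forms with the ligands rearranged were not computed, and no other reactive group of the molecule was examined. The earlier and later steps of the cycle were not calculated. The calculation did not choose which carbon ends on cobalt; the drawing set it.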